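Student: What happens, bond by bond, when this nitrile sulfide meets the bromoalkyne, and how high is the barrier?

Tutor: Let us read the drawing slowly, group by group: `O=C(c1ccc([C:9]#[N+:1][S-:7])cc1)C(F)(F)F.Br[C:6]#[CH:2]>>O=C(c1ccc(-[c:9]2[n:1][s:7][c:6](Br)[cH:2]2)cc1)C(F)(F)F`. C9 carries a benzene ring, and at the para position of that ring sits a trifluoroacetyl group. C9 is triple-bonded to N1, which bears a positive formal charge, and N1 is joined to S7, which bears a negative formal charge. In the other molecule, C6 carries the bromine and C2 carries the hydrogen, with a triple bond between these two carbons.

As drawn, from left to right, this step is a 1,3-dipolar cycloaddition of a nitrile sulfide to an alkyne.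

Now compare the two sides of the drawing. The new bond C9-C2 joins the carbon bearing the benzene ring to the carbon bearing the hydrogen. The new bond S7-C6 joins the sulfur to the carbon bearing the bromine. Reading round the ring of the product, C9 is bonded to N1, N1 to S7, S7 to C6, C6 to C2, and C2 back to C9. That ring has five members, one nitrogen and one sulfur among them. C6 keeps its bromine, C2 keeps its hydrogen, and C9 keeps its benzene ring.

Two conventions will help us read the numbers. Barriers are counted from the complex of the two partners; unless something else is named they are given in electronic energy, in the gas phase, at B3LYP-D3(BJ)/def2-SVP. Also, by bond order is meant the Wiberg bond order in the IAO basis.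

Now let us walk the path from the reactant end. Where does the transition state lie? The transition state lies at 21% of the stretch of the path in which the bonds change. How far have the bond changes come at that place? Judged by how far the bond changes have come, the transition state is early. Look at C9, C2, S7 and C6 there: at 21% of the stretch of the path in which the bonds change the electronic energy at B3LYP-D3(BJ)/def2-SVP in the gas phase is 14.6 kcal/mol above the complex of the two partners, with C9-C2 at 2.32 Å (bond order 0.22), S7-C6 at 2.79 Å (0.20).

How high is the barrier, then? The calculation arrives at a barrier in electronic energy above the complex of the two partners at B3LYP-D3(BJ)/def2-SVP in the gas phase that comes to 14.6 kcal/mol. Beside it stands a barrier in electronic energy above the complex of the two partners at ωB97M-V/def2-TZVP//B3LYP-D3(BJ)/def2-SVP in the gas phase that comes to 16.3 kcal/mol.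

Along the path the bonds change in one stage. Stay with C9-C2 and S7-C6 for the next point of the path: at 76% of the stretch of the path in which the bonds change the electronic energy at B3LYP-D3(BJ)/def2-SVP in the gas phase is 37.9 kcal/mol below the complex of the two partners, with C9-C2 at 1.59 Å (bond order 1.04), S7-C6 at 2.21 Å (0.87).

Note that the point at 76% of that stretch is not the path's end: its energy stands 40.8 kcal/mol above the minimum at the product end of the path. The whole path carries a -78.7 kcal/mol reaction energy in electronic energy between the minima at the two ends of the path at B3LYP-D3(BJ)/def2-SVP in the gas phase. With the geometries unchanged, a better level, ωB97M-V/def2-TZVP, gives this step a reaction energy of -88.0 kcal/mol.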